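Let us start with what sits on the reacting atoms. In `Brc1ccc([C:5]([CH:6]=[C:9]=[O:3])=[O:8])cc1` the carbon C9 carries O3 and is joined to C6, and C6 in turn is joined to the carbonyl carbon C5, which holds O8 and the bromophenyl ring. In `FC(F)(F)[CH:10]=[O:7]` the aldehyde carbon C10 holds O7 and the trifluoromethyl group. We write the product beside them: `FC(F)(F)[C@@H:10]1[O:8][C:5](c2ccc(Br)cc2)=[CH:6][C:9](=[O:3])[O:7]1`.

As drawn, from left to right, this step is a [4+2] cycloaddition of an alpha-oxoketene with a carbonyl compound to a 1,3-dioxin-4-one.

Two bonds form, O8-C10 and C9-O7. The product as drawn holds a six-membered ring. In the drawing O8-C5 drops to a single bond, C5-C6 rises to a double bond, C6-C9 drops to a single bond and C10-O7 drops to a single bond.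

Now we take up the forecaster's reasoning from these structures alone. The forecaster reasoned that C9 would be the most electrophilic site of the ketene. It reasoned that the trifluoromethyl group would make the aldehyde a good partner. It expected C9-O7 to change ahead of O8-C10 because oxygen attack on a central ketene carbon should be the natural entry channel. The forecaster thought that O8-C10 would close as charge built on O8. The forecaster argued that so reactive a ketene and so activated an aldehyde should meet with a low barrier from the complex. It expected a path in one stage with no intermediate. It expected the transition state to sit near the middle of that path.

We now walk the path from the reactant end. The level is B3LYP-D3(BJ)/def2-SVP in the gas phase and the energies are given in electronic energy, unless something else is named; a barrier is counted from the complex of the two partners. The bond orders are of Wiberg's kind, in the IAO basis and the charges are IAO charges.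

Where does the transition state lie? The transition state lies at 41% of the stretch of the path in which the bonds change. The atoms to watch there are O8, C10, C9 and O7: 41% into the stretch of the path in which the bonds change, the electronic energy at B3LYP-D3(BJ)/def2-SVP in the gas phase stands at 6.7 kcal/mol above the complex of the two partners; O8-C10 is 2.01 Å long (bond order 0.27), C9-O7 is 2.14 Å long (0.17). The climb comes out as a 6.7 kcal/mol barrier in electronic energy above the complex of the two partners at B3LYP-D3(BJ)/def2-SVP in the gas phase. Beside it stands a 9.9 kcal/mol barrier in electronic energy above the complex of the two partners at ωB97M-V/def2-TZVP//B3LYP-D3(BJ)/def2-SVP in the gas phase. As for the height, the blind forecast of 11.0 kcal/mol for the barrier in electronic energy above the complex of the two partners at B3LYP-D3(BJ)/def2-SVP in the gas phase lies 4.3 kcal/mol over the calculated value. The blind forecast that the transition state would be central does not hold: judged by how far the bond changes have come, the transition state is early. The forecast that the path would run in one stage holds: the path has a single stage.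

Next we take the two bonds that form, O8-C10 and C9-O7. O8-C10 is half changed at 61% of the stretch of the path in which the bonds change, and C9-O7 is half changed at 67% of that stretch. Turning to their sequence, the blind forecast that C9-O7 would change before O8-C10 along the path has the numbers leaning against it: they put O8-C10 ahead, though not by enough on every measure for a firm call.

Then we read O8-C10 and C9-O7 again: 99% into the stretch of the path in which the bonds change, the electronic energy at B3LYP-D3(BJ)/def2-SVP in the gas phase stands at 18.1 kcal/mol below the complex of the two partners; O8-C10 is 1.44 Å long (bond order 0.90), C9-O7 is 1.43 Å long (0.89). At 99% of that stretch the path is not yet at its end: the energy there lies 8.1 kcal/mol above the minimum at the product end of the path. The calculation gives a reaction energy of -26.2 kcal/mol in electronic energy between the minima at the two ends of the path at B3LYP-D3(BJ)/def2-SVP in the gas phase.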